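`C[C:4]#[CH:5].Cl[B:7](c1ccccc1)[Cl:8]`

Notes for myself, so I can rebuild this step from the drawing alone. On the alkyne, C4 carries the methyl group and C5 carries the one hydrogen, with the triple bond between them. On the boron side, B7 carries a phenyl ring and two chlorines, and one of those chlorines is labelled Cl8. The step as drawn is `C[C:4]#[CH:5].Cl[B:7](c1ccccc1)[Cl:8]>>C/[C:4](=[CH:5]/[B:7](Cl)c1ccccc1)[Cl:8]`. The step drawn here, read from left to right, is a haloboration of an alkyne, boron and the halogen adding to one side over four centres.

Reading across the arrow, C5 now sits on B7 and Cl8 sits on C4. B7 keeps the phenyl ring and the unlabelled chlorine, and C4 keeps the methyl group. On the right, C4 holds the methyl group and Cl8, while C5 holds its hydrogen and B7. Two bonds form, C5-B7 and C4-Cl8, and one breaks, B7-Cl8. C5-C4 is drawn triple on the left and double on the right. The four atoms to keep in view are C4, C5, B7 and Cl8. Open for now: where the transition state lies, how high it stands, and in what sequence the bonds change.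

Before any numbers, the conventions. The level is B3LYP-D3(BJ)/def2-SVP in the gas phase, the energies are given in electronic energy and a barrier is counted from the complex of the two partners, unless something else is named. By bond order is meant the Wiberg bond order in the IAO basis.

Take the C5-B7 bond and the two bonds at Cl8 on the path. The point at 25% of the stretch of the path in which the bonds change has an electronic energy at B3LYP-D3(BJ)/def2-SVP in the gas phase of 16.4 kcal/mol above the complex of the two partners, with 1.83 Å for C5-B7 (bond order 0.50), 2.72 Å for C4-Cl8 (0.02), 1.88 Å for B7-Cl8 (0.92).

Where does the transition state lie? The transition state comes at 39% of the stretch of the path in which the bonds change. And how does that position read by the bond changes themselves? Judged by how far the bond changes have come at the transition state, 43% on average (under 40% early, over 60% late), the transition state is central; the per cent of the stretch says where it lies on the way, which is another measure. How does C5-B7 stand there against the two bonds at Cl8? C5-B7 is further along than C4-Cl8 at the transition state, and C5-B7 is further along than B7-Cl8 at the transition state. How high is it? The calculation gives a 19.6 kcal/mol barrier in electronic energy above the complex of the two partners at B3LYP-D3(BJ)/def2-SVP in the gas phase. Beside it stands a 21.0 kcal/mol barrier in electronic energy above the complex of the two partners at ωB97M-V/def2-TZVP//B3LYP-D3(BJ)/def2-SVP in the gas phase.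

Do the bonds change together or one after the other? Along the path C4-Cl8 lags behind C5-B7, and along the path C5-B7 changes before B7-Cl8. Cl8 is the atom shared by the two bonds still to sort out. Along the path C4-Cl8 and B7-Cl8 change together. Along the path the bonds change in one stage. Bond by bond, C5-B7 is half changed at 26% of the stretch of the path in which the bonds change, C4-Cl8 is half changed at 49% of that stretch and B7-Cl8 is half changed at 50% of that stretch.

Now C4-Cl8 and B7-Cl8 once more, with C5-B7 beside them. The point at 75% of the stretch of the path in which the bonds change has an electronic energy at B3LYP-D3(BJ)/def2-SVP in the gas phase of 0.4 kcal/mol above the complex of the two partners, with 1.57 Å for C5-B7 (bond order 0.95), 1.82 Å for C4-Cl8 (0.93), 2.45 Å for B7-Cl8 (0.22). The path goes on beyond the point at 75% of that stretch: the energy there is still 12.6 kcal/mol above the minimum at the product end of the path. Overall the step has a reaction energy that comes to -12.2 kcal/mol in electronic energy between the minima at the two ends of the path at B3LYP-D3(BJ)/def2-SVP in the gas phase.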